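`C1CC1[C:4]([CH:2]=[CH2:1])=[CH2:6].O=C[CH:5]=[CH2:7]`

Six atoms carry every change at the saddle point, and I walk round them: C1, C2, C4, C6, C7, C5, and back to C1. That ring is what I keep in my head. The approach is endo, and the four-carbon partner is s-cis.

I start from the pieces. One molecule is `C1CC1[C:4]([CH:2]=[CH2:1])=[CH2:6]`. C1 and C2 share a double bond. C4 and C6 share another. C4 also bears the cyclopropyl group. The other molecule is `O=C[CH:5]=[CH2:7]`. Its alkene is C5-C7, and C5 bears the aldehyde group.

Now the bonds. C1-C5 forms. C6-C7 forms. That makes two new bonds, one at each end of the four-carbon unit. C1-C2 drops to a single bond. C4-C6 drops to a single bond. C5-C7 drops to a single bond. C2-C4 rises to a double bond. I write the result down: `O=C[C@@H:5]1[CH2:1][CH:2]=[C:4](C2CC2)[CH2:6][CH2:7]1`. It is a cyclohexene. The cyclopropyl group is still on C4. The aldehyde group is still on C5. I commit to that.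

Next, energies. I need a convention before any number, and here it is: barriers are counted from the separated molecules; unless something else is named they are given in electronic energy, in the gas phase, at B3LYP-D3(BJ)/def2-SVP. The saddle point and the minima on both sides were optimised at B3LYP-D3(BJ)/def2-SVP. Every other level is a single point on those structures.

My questions are these. How far does the barrier differ once another level looks at the same structures? Which way does each shift go? I take the levels one by one.

I begin by keeping the name in front and swapping only the basis set. Set against B3LYP-D3(BJ)/def2-SVP, B3LYP-D3(BJ)/6-31G(d)//B3LYP-D3(BJ)/def2-SVP moves the barrier, counted from the separated molecules, by 0.1 kcal/mol, which counts as about the same, both in electronic energy in the gas phase. Then the triple-zeta set under that name. Set against B3LYP-D3(BJ)/def2-SVP, B3LYP-D3(BJ)/def2-TZVP//B3LYP-D3(BJ)/def2-SVP raises the barrier, counted from the separated molecules, by 4.6 kcal/mol, both in electronic energy in the gas phase.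

I move on to the next name. Set against B3LYP-D3(BJ)/def2-SVP, M06-2X/def2-TZVP//B3LYP-D3(BJ)/def2-SVP raises the barrier, counted from the separated molecules, by 7.7 kcal/mol, both in electronic energy in the gas phase.

Two levels remain, and they share a name. Set against B3LYP-D3(BJ)/def2-SVP, ωB97X-D/def2-SVP//B3LYP-D3(BJ)/def2-SVP raises the barrier, counted from the separated molecules, by 4.7 kcal/mol, both in electronic energy in the gas phase. And its partner: Set against B3LYP-D3(BJ)/def2-SVP, ωB97X-D/def2-TZVP//B3LYP-D3(BJ)/def2-SVP raises the barrier, counted from the separated molecules, by 8.8 kcal/mol, both in electronic energy in the gas phase.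

The shifts are down. How high is the barrier itself at each level? Over all six levels, the barrier in electronic energy above the separated molecules in the gas phase, always with the saddle point and the minima on both sides as optimised at B3LYP-D3(BJ)/def2-SVP, comes to 5.9 kcal/mol at B3LYP-D3(BJ)/def2-SVP, 6.0 kcal/mol at B3LYP-D3(BJ)/6-31G(d), 10.5 kcal/mol at B3LYP-D3(BJ)/def2-TZVP, 13.6 kcal/mol at M06-2X/def2-TZVP, 10.6 kcal/mol at ωB97X-D/def2-SVP and 14.7 kcal/mol at ωB97X-D/def2-TZVP.

One thing is left: the energy of the whole step, product against the two starting molecules. I take it at the geometry's own level and then at three others. The optimisation level itself yields a -45.8 kcal/mol reaction energy in electronic energy between the separate, relaxed molecules of the two sides at B3LYP-D3(BJ)/def2-SVP in the gas phase. With the triple-zeta set I get a -37.5 kcal/mol reaction energy in electronic energy between the separate, relaxed molecules of the two sides at B3LYP-D3(BJ)/def2-TZVP//B3LYP-D3(BJ)/def2-SVP in the gas phase. The next single point brings a -44.2 kcal/mol reaction energy in electronic energy between the separate, relaxed molecules of the two sides at M06-2X/def2-TZVP//B3LYP-D3(BJ)/def2-SVP in the gas phase. I close the list with a -45.8 kcal/mol reaction energy in electronic energy between the separate, relaxed molecules of the two sides at ωB97X-D/def2-TZVP//B3LYP-D3(BJ)/def2-SVP in the gas phase.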